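`O=C1CC[N+:4](=[CH2:2])[N-:3]1.C1CC1[CH:7]=[CH2:1]>>O=C1CC[N:4]2[CH2:2][C@H:7](C3CC3)[CH2:1][N:3]12`

`O=C1CC[N+:4](=[CH2:2])[N-:3]1.C=CC[CH:7]=[CH2:1]>>C=CC[C@H:7]1[CH2:2][N:4]2CCC(=O)[N:3]2[CH2:1]1`

Each of the two reactions drawn here, read from left to right, is a 1,3-dipolar cycloaddition of an azomethine imine to an alkene.

The single change between the two structures is the group on C7: the cyclopropyl member carries a cyclopropyl ring there, the allyl member an allyl group. The dipole is one and the same molecule in both members, a five-membered ring of a carbonyl carbon, two methylene carbons, N3 and N4. N3 bears the formal negative charge and is bonded to the carbonyl carbon; N4 bears the formal positive charge and is joined by a double bond to C2, a methylene carbon outside the ring. Each alkene is a terminal one, with the methylene carbon C1 doubly bonded to C7. Two bonds form, C2-C7 and N3-C1, while C2-N4 drops to a single bond and C7-C1 does likewise. The varied group stands directly on C7, an atom that gains a bond. Its own atoms stay outside the bonds that change: the three-membered ring stays closed, and the double bond of the allyl group, one methylene carbon away from C7, stays as drawn. Each product is a bicycle of two five-membered rings sharing a nitrogen-nitrogen bond, and the varied group sits on the stereocentre C7, between C2 and C1.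

Which barrier is the lower is said only for gaps over 1.0 kcal/mol; the level and the medium stay the same throughout: B3LYP-D3(BJ)/def2-SVP, in the gas phase; one set of geometries, from B3LYP-D3(BJ)/def2-SVP, serves both kinds of energy, and the harmonic frequencies come from there too; either member's barrier starts from the separated molecules; the zero-point-corrected energy is the electronic energy plus the zero-point energy of the harmonic vibrations.

For the cyclopropyl member the barrier in electronic energy is 7.7 kcal/mol, for the allyl member it is 6.2 kcal/mol; the allyl member's is the lower by 1.5 kcal/mol.

In the zero-point-corrected energy the barrier is 9.4 kcal/mol for the cyclopropyl member and 8.0 kcal/mol for the allyl member: the two lie 1.4 kcal/mol apart, and the allyl member has the lower barrier.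

With the change of the kind of energy the cyclopropyl member's barrier moves by +1.7 kcal/mol and the allyl member's by +1.8 kcal/mol; the allyl member's barrier less the cyclopropyl member's makes a gap of -1.5 kcal/mol before the change and of -1.4 kcal/mol after, a move of 0.1 kcal/mol.

Among 66 counted pairs that 96 reactions of the class form, a single barrier moves by a median of 1.6 kcal/mol, the gap of a pair by a median of 0.2 kcal/mol, signs left aside; eight of ten gaps stay within 0.4 kcal/mol; the order that is called in electronic energy, in 42 pairs, stands in the zero-point-corrected energy in 42, is turned round in none and is too close to call in none; this pair is among those counted.

If a further pair of this class is in question, take the gap in electronic energy as the estimate of the gap in the zero-point-corrected energy, usually to within 0.4 kcal/mol; a single barrier is another matter: its median move, 1.6 kcal/mol, is at least twice the gap's, 0.2 kcal/mol; how true the harmonic treatment is lies outside these numbers.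

The gap of this pair moves by 0.1 kcal/mol, which lies within the 0.4 kcal/mol that covers eight cases of ten; the pair's order holds: the allyl member has the lower barrier in electronic energy and in the zero-point-corrected energy.

How often such an estimate holds was counted on some computed cases of the class; for further cases it may hold less often.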